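Right, everyone, eyes on the drawing, and take a pencil with you. Here is the step: `O=[C:5]([N:3]=[N+:6]=[N-:2])[c:8]1ccccc1C1CCC1>>[N:2]#[N:6].O=[C:5]=[N:3][c:8]1ccccc1C1CCC1`. Start on the left. C5 is a carbonyl carbon, and it carries three partners: its oxygen, the azide chain through N3, and the benzene ring through C8. The azide chain runs N3, N6, N2, with the formal plus charge on N6 and the formal minus charge on N2. The ring atom next to C8 carries a cyclobutyl group. That substituent is a four-membered carbon ring, and it stays untouched as drawn.

Now read the right side. You find two molecules. One is dinitrogen, built from N2 and N6. The other is an isocyanate, in which N3 is bonded to C8 and to C5, and the oxygen stays on C5. Mark what that asks for on your drawing: C8-N3 forms, C8-C5 breaks and N3-N6 breaks. C5-N3 rises to a double bond, and N2-N6 rises to a triple bond. Across the arrow, then, C8 trades C5 for N3 as its partner, and N3 parts from N6.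

The step drawn here, read from left to right, is a Curtius rearrangement.

A word on the figures to come: the level is B3LYP-D3(BJ)/def2-SVP in the gas phase and the energies are given in electronic energy, unless something else is named; a barrier is counted from the minimum at the reactant end of the path. Charges are IAO charges and bond orders are Wiberg bond orders in the IAO basis.

Put your pencil on N3, with C8 and N6 as its neighbours. In the calculation, at 2% of the stretch of the path in which the bonds change the electronic energy at B3LYP-D3(BJ)/def2-SVP in the gas phase is 13.0 kcal/mol above the minimum at the reactant end of the path, with C8-N3 at 2.36 Å (bond order 0.02), C8-C5 at 1.52 Å (0.95), N3-N6 at 1.35 Å (1.32).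

Where does the transition state lie? The transition state lies at 22% of the stretch of the path in which the bonds change. And how high is it? The calculation gives a barrier of 36.8 kcal/mol in electronic energy above the minimum at the reactant end of the path at B3LYP-D3(BJ)/def2-SVP in the gas phase. Beside it stands a barrier of 27.7 kcal/mol in electronic energy above the minimum at the reactant end of the path at ωB97M-V/def2-TZVP//B3LYP-D3(BJ)/def2-SVP in the gas phase.

How far have the bond changes come at that saddle point? Judged by how far the bond changes have come at the transition state, 34% on average (under 40% early, over 60% late), the transition state is early; the per cent of the stretch says where it lies on the way, which is another measure.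

Do you see the bonds change together, or one after the other? Along the path N3-N6 changes before C8-N3, and along the path N3-N6 changes before C8-C5. The path has a single stage.

Where does each of the drawn bonds reach the midpoint of its change? N3-N6 reaches half of its change at 16% of the stretch of the path in which the bonds change; C8-N3 reaches half of its change at 44% of that stretch; C8-C5 reaches half of its change at 44% of that stretch.

Now come back to C8, with N3 and C5 on either hand, and to N6 as well. The computed path has it that at 99% of the stretch of the path in which the bonds change the electronic energy at B3LYP-D3(BJ)/def2-SVP in the gas phase is 32.7 kcal/mol below the minimum at the reactant end of the path, with C8-N3 at 1.44 Å (bond order 0.95), C8-C5 at 2.16 Å (0.05), N3-N6 at 2.74 Å (0.01). The point at 99% of that stretch is not the path's end: its energy stands 17.1 kcal/mol above the minimum at the product end of the path. For the step as drawn, the calculation finds a reaction energy of -49.8 kcal/mol in electronic energy between the minima at the two ends of the path at B3LYP-D3(BJ)/def2-SVP in the gas phase. B3LYP-D3(BJ)/def2-SVP puts this step's reaction energy too high: on the same geometries ωB97M-V/def2-TZVP gives -58.0 kcal/mol.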